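`C=[N:3][CH:8](O)[O:4][C:1](C)(C)C`

Three methyl groups sit on C1, while C8 carries a hydrogen and a hydroxyl group, in the step drawn as `C=[N:3][CH:8](O)[O:4][C:1](C)(C)C>>C=[N:3][C:1](C)(C)C.O[CH:8]=[O:4]`.

The steps of one class all share one pattern of changing bonds between the same elements; in this step a carbon-nitrogen bond forms, a carbon-nitrogen bond breaks, a carbon-oxygen bond breaks and a carbon-oxygen single bond becomes a double bond; the members are steps that start from one molecule, taken from two public data sets and computed anew. The sorting looks at the changing bonds and at which of them share an atom, at nothing beyond in the molecule; the members hold up to 10 non-hydrogen atoms.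

What is the reactant? `C=[N:3][CH:8](O)[O:4][C:1](C)(C)C` is one open-chain molecule with C8 at its centre. Besides its hydrogen and hydroxyl group, C8 is bonded to N3 and O4. N3 is an imine nitrogen, double-bonded to a methylene end and single-bonded to C8. O4 bridges C8 and C1.

Which bonds change between the labelled atoms? C1-O4 breaks and C8-N3 breaks. C1-N3 forms, so the carbon with its three methyl groups ends up on the nitrogen that C8 has lost. C8-O4 rises to a double bond.

Which atoms meet at the saddle point? C1, N3, C8 and O4 form a ring of four atoms there.

What leaves the step? Two molecules: `C=[N:3][C:1](C)(C)C`, an imine with its new bond from N3 to C1, and `[O:4]=[CH:8]O`, formic acid, in which C8 now bears a doubly bonded O4.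

Both barriers are electronic energies in the gas phase, counted from the minimum at the reactant end of the path, on geometries from B3LYP-D3(BJ)/def2-SVP.

The barrier of this step: 63.8 kcal/mol at B3LYP/def2-SVP; 62.4 kcal/mol at B3LYP-D3(BJ)/def2-SVP; the move, -1.4 kcal/mol. That move has a median of -0.9 kcal/mol in its class (128 steps computed alike) and runs from -2.0 kcal/mol to -0.4 kcal/mol in eight of ten: this step lies inside that span. Here the allowance outweighs the class's median move, -0.9 kcal/mol; take the barrier at B3LYP/def2-SVP of a next step computed alike and add the median of its class; the barrier at B3LYP-D3(BJ)/def2-SVP should lie within 1.1 kcal/mol of that: the sum lay that near in eight of ten or more of the steps counted. Taken as it is, this step's barrier at B3LYP/def2-SVP misses the one at B3LYP-D3(BJ)/def2-SVP by 1.4 kcal/mol; once the median is added the distance is 0.5 kcal/mol (the sum: 62.9 kcal/mol): within the allowance. This step is one of the 128 steps counted.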